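A: From `c1cc(Sc2c(cc(Cl)cc2)Cl)c(/[CH:1]=[CH:7]/C(NCCCN2CCCC2=O)=O)cc1.[cH:5]1[cH:3][cH:4]o[cH:8]1>>O1[C@H:4]2[C@@H:7]([C@@H:1](c3c(Sc4c(cc(Cl)cc4)Cl)cccc3)[C@@H:8]1[CH:5]=[CH:3]2)C(NCCCN1CCCC1=O)=O` the forecaster reasoned that the furan would react through C8 and C4 as the four-carbon partner, with the alkene C7-C1 as the two-carbon one.

B: What did it have to go on?

A: The forecaster was shown the structures, the changing bonds, the method and the questions, and no number.

B: What did it make of the energy cost?

A: The forecaster reasoned that the furan would have to give up its ring stabilisation. It thought that the alkene would lose conjugation with both the aryl ring and the amide. The forecaster judged that the amide would be only a weak acceptor. It reasoned that the frontier orbital gap would then narrow only modestly. It expected the ortho arylthio group to hinder approach. It also expected the electron-rich sulfur to offset activation slightly. The forecaster concluded that all this would push the barrier up.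

B: And the two new bonds? Did it treat them alike?

A: No. The forecaster reasoned that the amide would polarise the alkene and make C1 the electrophilic end. It expected stronger bonding at C1-C8 and charge build-up next to the carbonyl at C7. It thought that the aryl group on C1 would reduce that imbalance. The forecaster concluded that the transition state would be moderately asynchronous, with C1-C8 the shorter bond and C7-C4 the longer.

B: What can be read off the drawing?

A: The drawing shows a Diels-Alder reaction. The substrate carries the aryl ring on C1 and the amide carbonyl on C7. In the product C1-C8 and C7-C4 are new bonds, the ring oxygen bridges C8 and C4, and C5-C3 turns into a double bond, while C7-C1, C8-C5 and C3-C4 become single bonds.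

B: How high does the barrier lie, then?

A: The source of both energies and geometries is OrbMol v2, which is a neural network potential. The potential was built to copy ωB97M-V/def2-TZVPD. A small network taught on related steps at the potential's target DFT level corrected both geometries and energies. Numbers mean gas-phase electronic energy, measured from the complex of the two partners. The step has a 25.0 kcal/mol barrier. The blind guess of 27.0 kcal/mol for the barrier ended up 2.0 kcal/mol too high. Just one starting conformer and arrangement of the partners was followed.

B: And the energy of the step as drawn?

A: For that the computation shows an energy of reaction of -10.5 kcal/mol, between the path's two minima.

B: What does the saddle point look like, bond by bond?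

A: Bond orders (Wiberg) and charges come from GFN2-xTB. The two forming bonds show a bond order of 0.35 for C1-C8 in the transition structure and a bond order of 0.36 for C7-C4. The alkene bond of the substrate stands at a bond order of 1.42 for C7-C1. Inside the furan ring there are a bond order of 1.32 for C8-C5, a bond order of 1.55 for C5-C3 and a bond order of 1.31 for C3-C4.

B: Does charge move between the partners?

A: The furan has given up electron density at the saddle point, and the substrate has taken up electron density at the transition state.

B: Now the lengths. What are the new bonds in the product?

A: The optimised product has C1-C8 measuring 1.57 Å at the path's end and a C7-C4 distance of 1.56 Å at the product end of the path.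

B: And C1-C8 at the transition state?

A: The optimised structure shows C1-C8 measuring 2.12 Å at the transition state. The guess of 2.10 Å for C1-C8 was 0.02 Å too short.

B: And C7-C4?

A: Here the computation shows a C7-C4 distance of 2.11 Å in the transition state. The forecast of 2.26 Å for C7-C4 was 0.15 Å too long. The carbonyl group on the alkene lies under the diene (endo), and the other approach is not told here.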